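Problem. Take the rearrangement `C=[C:4]=[C:2](C)[NH:7][C:6](=O)O>>[H]/[N:7]=[C:2](/C)[C:4](=C)[C:6](=O)O`, in which the carboxyl carbon C6 is bonded to nitrogen in the reactant and to carbon in the product. How high is the barrier, and what are the C6-N7 and C6-C4 distances at the transition state? For the convention of the answer, the level is B3LYP-D3/TZVP in the gas phase and the energies are given in electronic energy, unless something else is named; a barrier is counted from the reactant as the data set optimised it on its own. The energies are the RGD1 data set's own, at B3LYP-D3/TZVP; the set assigned the saddle point to this reaction with a trained classifier and reports no path followed from it at a DFT level; bond orders and charges are ours, at B3LYP-D3(BJ)/def2-SVP on the data set's geometries. The data set lists this step in the opposite direction: the side told here as the reactant is the one that it lists as the product, and the barrier told here is counted from the data set's own energies of the saddle point and of that side.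

Solution. Begin with the drawn structures. The reactant `C=[C:4]=[C:2](C)[NH:7][C:6](=O)O` is an allene whose end carbon C2 carries a methyl group and the nitrogen N7. N7 bears one hydrogen and the carboxyl carbon C6. C4 is the middle carbon of the allene, double-bonded to C2 on one side and to a terminal methylene group on the other. In the product `[H]/[N:7]=[C:2](/C)[C:4](=C)[C:6](=O)O` the carboxyl group stands on C4, which keeps its double bond to the methylene group, and N7 keeps its hydrogen.

Now the bonds. C6-N7 breaks. C6-C4 forms. C4-C2 drops to a single bond, and C2-N7 rises to a double bond. The four atoms N7, C2, C4 and C6 are all that take part, so the reacting atoms at the saddle point make a ring of four. The carboxyl group has changed places from one end of a three-atom unit to the other.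

What would one say from the structures alone? The forecaster reasoned that a shift of this kind through a tight ring of four should be costly. It thought that the carbonyl oxygen's lone pairs could assist the transfer, and that the nitrogen would be stabilised on becoming an imine. The forecaster judged that exchanging the allene for a conjugated acid should release energy, so that the transition state should come somewhat earlier than a symmetric midpoint. The forecaster concluded that both bonds to C6 would be long there, and it pictured the forming bond as the longer of the two. For the barrier it expected a high value all the same.

Next, the geometry of the saddle point. The calculation gives C6-N7 at 1.52 Å and C6-C4 at 2.04 Å at the transition state. On the breaking bond: the forecast of 1.90 Å for C6-N7 is 0.38 Å longer than the calculated value. On the forming bond: the forecast of 2.10 Å for C6-C4 is 0.06 Å longer than the calculated value and counts as a hit.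

Distances alone do not tell how much bonding there is, so the bond orders come next. Here by bond order is meant the Wiberg bond order in the IAO basis, by charge the IAO charge, at B3LYP-D3(BJ)/def2-SVP on the data set's geometries. At the saddle point the calculation gives a bond order of 0.81 for C6-N7 at the transition state and a bond order of 0.40 for C6-C4. On how far each has changed: C6-N7 stands at 30% of its change in bond order, and C6-C4 stands at 39% of its change in bond order. The two bonds of the backbone show a bond order of 1.29 for C4-C2 and a bond order of 1.47 for C2-N7. On the position of the saddle point: this is an early transition state.

How is the charge spread over the ring? The calculation puts 0.54 e on C6 at the transition state, with -0.20 e on C4 and -0.25 e on N7.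

Finally, the energies. For the climb the calculation gives a barrier of 50.6 kcal/mol in electronic energy at B3LYP-D3/TZVP in the gas phase (above the reactant as the data set optimised it on its own). On the barrier: the blind forecast of 42.0 kcal/mol for the barrier in electronic energy at B3LYP-D3/TZVP in the gas phase (above the reactant as the data set optimised it on its own) lies 8.6 kcal/mol under the calculated value. Between the two sides the calculation finds a -8.3 kcal/mol reaction energy in electronic energy at B3LYP-D3/TZVP in the gas phase (between the molecules of the two sides, each as the data set optimised it on its own). For the way back it gives a reverse barrier in electronic energy at B3LYP-D3/TZVP in the gas phase (above the product as the data set optimised it on its own) that comes to 58.9 kcal/mol.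

The answer: a barrier of 50.6 kcal/mol in electronic energy at B3LYP-D3/TZVP in the gas phase (above the reactant as the data set optimised it on its own); C6-N7 at 1.52 Å and C6-C4 at 2.04 Å at the transition state.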